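The question: for `C[C:1](=[CH2:7])[C:3](F)=[CH2:5].c1coc(C[CH:8]=[O:2])c1>>C[C:1]1=[C:3](F)[CH2:5][C@H:8](Cc2ccco2)[O:2][CH2:7]1`, how high is the barrier, how long are the two new bonds at the transition state, and where on the path does that transition state stand?

The forecaster could see the structures, the bonds that change, the level and the medium, but it could see no number of the calculation. As drawn, from left to right, this step is a hetero-Diels-Alder reaction of a diene with a heterodienophile. Partner A is `[CH2:7]=[C:1](C)[C:3](=[CH2:5])F`, which bears C1, C3, C5 and C7, and partner B is `[O:2]=[CH:8]Cc1ccco1`, which bears O2 and C8. In partner A, C1 carries the methyl group and C3 the fluorine, and C5 and C7 are the methylene ends. In partner B, C8 is the aldehyde carbon, O2 is its oxygen, and a methylene group links C8 to the furan ring. C5-C8 and C7-O2 form, so a six-membered ring closes. C3-C1 rises to a double bond. C5-C3 drops to a single bond, C1-C7 drops to a single bond and C8-O2 drops to a single bond.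

The forecaster reasoned that the fluorine on C3 would feed lone-pair density into the diene. It expected that density to make C5 the nucleophilic end, and it expected C5 to attack the electrophilic carbonyl carbon C8. The forecaster thought oxygen the less electrophilic end of the carbonyl, and it concluded that C7-O2 would trail C5-C8. It expected C5-C8 to be well along at the transition state and C7-O2 to be still long. The forecaster judged that the aldehyde had no acid or strongly withdrawing group to activate it, and it judged the diene only mildly activated. The forecaster inferred its barrier from those two points. It reasoned that both bonds would still be far from their final lengths and that the double bonds would have only partly reorganized. The forecaster concluded that the transition state would stand in the middle of the path.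

Now to the calculation. The path runs in one stage, and the saddle point, an exo one in which the reacting atoms form a ring of six atoms, has a single imaginary frequency of 558i cm-1. The calculation places C5-C8 at 2.00 Å at the transition state. The forecast of 2.05 Å for C5-C8 was 0.05 Å too long, which counts as a hit. On the oxygen side the optimised structure has C7-O2 at 2.09 Å: the forecast of 2.40 Å for C7-O2 was 0.31 Å too long. For scale, the ring closes with C5-C8 at 1.53 Å at the product end of the path and C7-O2 at 1.41 Å.

Where the transition state stands is a matter of bond orders, and by bond order is meant the Wiberg bond order in the IAO basis, by charge the IAO charge, at B3LYP-D3(BJ)/def2-SVP. The saddle point has C5-C8 with a bond order of 0.50 at the transition state and C7-O2 with a bond order of 0.32. Along the diene carbons stand C3-C1 with a bond order of 1.33 and C5-C3 with a bond order of 1.37. Beside them come C1-C7 with a bond order of 1.48 and C8-O2 with a bond order of 1.44. C5-C8 has covered 51% of the way to its product bond order, and C7-O2 has covered 33% of the way to its product bond order. The two forming bonds have made 42% of their change in bond order on average. The blind forecast that the transition state would be central holds: this is a central transition state. In the motion across the saddle point, of the stretching of the two forming bonds in the imaginary mode, C5-C8 makes up 71%.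

Charge also crosses between the partners: partner A has given up 0.23 e of charge at the transition state, and partner B has taken up 0.23 e of charge at the transition state. The aldehyde oxygen carries -0.38 e on O2 at the reactant end of the path and -0.47 e on O2 at the transition state. Among the frontier orbitals, the gap from the HOMO of partner A to the LUMO of partner B at B3LYP-D3(BJ)/def2-SVP, 5.6 eV, is larger than the gap from the HOMO of partner B to the LUMO of partner A at B3LYP-D3(BJ)/def2-SVP, 5.3 eV.

That leaves the energies, and what follows is electronic energy at ωB97M-V/def2-TZVP on geometries from B3LYP-D3(BJ)/def2-SVP in the gas phase, with each barrier counted from the separated molecules, wherever nothing else is named. The step as a whole comes to a reaction energy of -30.2 kcal/mol at ωB97M-V/def2-TZVP//B3LYP-D3(BJ)/def2-SVP in the gas phase, in electronic energy, between the separate, relaxed molecules of the two sides. The cost of reaching the saddle point can be split by partner: the 25.7 kcal/mol of electronic energy to distort partner A, the 16.7 kcal/mol of electronic energy to distort partner B and the electronic interaction energy of -24.4 kcal/mol between them add up to the barrier of 18.0 kcal/mol in electronic energy above the separated molecules at B3LYP-D3(BJ)/def2-SVP in the gas phase. The barrier itself is the last question. Keeping the structures of the saddle point and of the minima on both sides as B3LYP-D3(BJ)/def2-SVP gave them, the barrier in electronic energy above the separated molecules in the gas phase is 18.0 kcal/mol at B3LYP-D3(BJ)/def2-SVP, 23.0 kcal/mol at M06-2X/6-311+G(d,p), 16.0 kcal/mol at PBE0-D3(BJ)/def2-SVP, 22.8 kcal/mol at ωB97X-D/6-311+G(d,p) and 23.6 kcal/mol at ωB97M-V/def2-TZVP. The blind forecast of 27.5 kcal/mol for the barrier in electronic energy above the separated molecules at ωB97M-V/def2-TZVP//B3LYP-D3(BJ)/def2-SVP in the gas phase was 3.9 kcal/mol too high.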